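`N#CC[C:7]([S:6][CH2:9][CH:5]=[CH2:4])=[CH2:8]`

A cyanomethyl group sits on C7 in the step `N#CC[C:7]([S:6][CH2:9][CH:5]=[CH2:4])=[CH2:8]>>N#CC[C:7](=[S:6])[CH2:8][CH2:4][CH:5]=[CH2:9]`, and C7 also bears S6 and the methylene carbon C8; the allyl carbons C9, C5 and C4 carry hydrogen alone as substituent. The step drawn here, read from left to right, is a Claisen-type [3,3]-sigmatropic rearrangement of an allyl vinyl or allyl aryl ether, sulfide or amine. The reactant `[CH2:4]=[CH:5][CH2:9][S:6][C:7](=[CH2:8])CC#N` is a sulfide in which S6 links the vinyl carbon C7, doubly bonded to C8, to the allyl methylene C9, while C5 and the terminal methylene C4 form the alkene of the allyl unit. The product `[CH2:9]=[CH:5][CH2:4][CH2:8][C:7](=[S:6])CC#N` is a thioketone: C7 is the thiocarbonyl carbon, flanked by the cyanomethyl group and a chain of four carbons, C8, C4, C5 and C9, that ends in a terminal alkene. The new bond is C8-C4, between the two methylene ends, and S6-C9 breaks. C7-S6 rises to a double bond and C8-C7 drops to a single bond. On the allyl side, C9-C5 rises to a double bond and C5-C4 drops to a single bond. A reaction energy is the difference between the reactant and the product, each at its lowest located minimum; only the level of the energy changes: the geometries are those of B3LYP-D3(BJ)/def2-SVP; all energies are electronic energies in the gas phase. This step's reaction energy reads -3.0 kcal/mol at M06-2X/def2-TZVP and -3.5 kcal/mol at ωB97M-V/def2-TZVP; the shift is -0.5 kcal/mol. Over 2,197 counted steps of this class, shifts run from -3.4 kcal/mol to -1.4 kcal/mol in eight cases of ten, with a median of -2.6 kcal/mol; among those counted, this step lies over that span. Given a further step of the class, take 2.6 kcal/mol off the value at M06-2X/def2-TZVP, and the result estimates its reaction energy at ωB97M-V/def2-TZVP, with a margin of 1.2 kcal/mol, that span's farthest reach from its median; that margin is on the change of level alone. This step by the rule: -3.0 kcal/mol less 2.6 kcal/mol comes to -5.6 kcal/mol, against -3.5 kcal/mol at ωB97M-V/def2-TZVP, 2.1 kcal/mol away, outside the margin.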